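Student: Can you walk me through this step, from the structures onward? `CC[CH:9]=[N+:2]=[N-:1].C/[N:5]=[CH:8]/CC(F)F>>CC[C@H:9]1[N:2]=[N:1][N:5](C)[C@H:8]1CC(F)F`

Tutor: Gladly, and we begin with the bonds that have to be made and broken. Two new bonds form, C9-C8 and N1-N5. C9-N2 drops to a single bond, and C8-N5 drops to a single bond. Every atom bonded in the reactants stays bonded to the same neighbours, so no link between two atoms disappears outright. Notice that C9 and C8 are both carbons, and N1 and N5 are both nitrogens, so one new bond joins carbon to carbon and the other joins nitrogen to nitrogen.

The step drawn here, read from left to right, is a 1,3-dipolar cycloaddition of a diazo compound to an imine.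

Now read the partners. In `CC[CH:9]=[N+:2]=[N-:1]` the chain runs from the ethyl group through C9 to N2 and on to N1, and the drawing puts a formal positive charge on N2 and a formal negative charge on N1. In `C/[N:5]=[CH:8]/CC(F)F` C8 carries a hydrogen and the difluoroethyl group, and N5 carries the methyl group. The two ends of the chain, C9 and N1, take up the new bonds, and they meet C8 and N5 of the imine. In `CC[C@H:9]1[N:2]=[N:1][N:5](C)[C@H:8]1CC(F)F` the atoms C9, N2, N1, N5 and C8 make up one ring of five atoms. Count it slowly: C9 to N2, N2 to N1, N1 to N5, N5 to C8, and C8 back to C9. C9 keeps the ethyl group, N5 the methyl group and C8 the difluoroethyl group.

The drawing stops there. From here on we need the calculation. The bond orders are of Wiberg's kind, in the IAO basis. Unless something else is named, an energy here is an electronic energy at B3LYP-D3(BJ)/def2-SVP in the gas phase and a barrier is counted from the complex of the two partners.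

Keep your eye on the pairs C9 with C8 and N1 with N5: the calculation finds that once 3% of the stretch of the path in which the bonds change lies behind, the electronic energy at B3LYP-D3(BJ)/def2-SVP in the gas phase has come to 7.6 kcal/mol above the complex of the two partners; C9-C8 measures 2.56 Å (bond order 0.08), N1-N5 measures 2.63 Å (0.05).

Where does the transition state lie? 39% of the stretch of the path in which the bonds change lies before the transition state.

And how high is it? The climb to the saddle point comes out as an 18.4 kcal/mol barrier at B3LYP-D3(BJ)/def2-SVP in the gas phase, in electronic energy, above the complex of the two partners. Beside it stands a 20.1 kcal/mol barrier at ωB97M-V/def2-TZVP//B3LYP-D3(BJ)/def2-SVP in the gas phase, in electronic energy, above the complex of the two partners.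

Is this transition state early or late? Early or late is judged here by the bond orders: on average the two forming bonds have come 37% of their way at the transition state (early under 40%, late over 60%), which makes it early; the place on the way, in per cent of the stretch, is a second measure. The path runs in one stage.

Look again at C9-C8 and N1-N5: once 98% of the stretch of the path in which the bonds change lies behind, the electronic energy at B3LYP-D3(BJ)/def2-SVP in the gas phase has come to 12.9 kcal/mol below the complex of the two partners; C9-C8 measures 1.55 Å (bond order 0.97), N1-N5 measures 1.44 Å (1.02).

From the point at 98% of that stretch the energy has 6.3 kcal/mol yet to fall to the minimum at the product end of the path. The calculation gives a -19.2 kcal/mol reaction energy at B3LYP-D3(BJ)/def2-SVP in the gas phase, in electronic energy, between the minima at the two ends of the path.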